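`COc1ccc([C:2]2=[CH:5][CH2:8][O:9][S@:1](=O)[CH2:7]2)cc1`

Which of the bonds C7-S1, C8-O9, C7-C2, C5-C8, O9-S1 and C2-C5 have to be made or broken in `COc1ccc([C:2]2=[CH:5][CH2:8][O:9][S@:1](=O)[CH2:7]2)cc1>>COc1ccc([C:2]([CH:5]=[CH2:8])=[CH2:7])cc1.O=[S:1]=[O:9]`?

As drawn, from left to right, this step is a retro-hetero-Diels-Alder loss of sulfur dioxide from a sultine to a diene.

What does the reactant hold? It is one six-membered ring, running from C2 through C5, C8, O9, S1 and C7 back to C2. The ring has one carbon-carbon double bond, C2-C5. S1 carries a doubly bonded oxygen outside the ring, and its configuration is drawn.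

What sits on the reacting atoms? C2 bears the para-methoxyphenyl group, the one substituent on the ring carbons. C5 bears one hydrogen. C7 and C8 are methylene carbons: C7 stands between C2 and S1, and C8 between C5 and O9. O9 has just its two ring bonds, to C8 and to S1.

Which bonds are lost? Two ring bonds break, C7-S1 and C8-O9. They are the two bonds that tie the sulfur and O9 to the carbon chain, so the ring opens at two places and the unit of S1, O9 and the outer oxygen comes away whole.

Which bonds change their order? C7-C2 rises to a double bond, C5-C8 rises to a double bond, and O9-S1 rises to a double bond, while C2-C5 drops to a single bond. Each of the three new double bonds arises on a single bond already drawn in the reactant, and no pair of unbonded atoms becomes joined.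

What is new in the products? The chain C7, C2, C5, C8 is now the open diene `[CH2:8]=[CH:5][C:2](=[CH2:7])c1ccc(OC)cc1`, with C7 and C8 as terminal methylene carbons and the para-methoxyphenyl group still on C2. S1 and O9 stand in `O=S=O`, where the sulfur bears two doubly bonded oxygens.

Counted from the reactant at its lowest located minimum: electronic energies, gas phase, geometries from B3LYP-D3(BJ)/def2-SVP throughout.

From M06-2X/def2-TZVP to ωB97M-V/def2-TZVP this step's barrier goes from 23.4 kcal/mol to 22.5 kcal/mol: by -0.9 kcal/mol.

Over 78 steps of the class, computed alike, that change has a median of -0.1 kcal/mol; its middle eight tenths run from -0.9 kcal/mol to +0.5 kcal/mol: this step lies at the lower edge of that span.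

The class's median move, -0.1 kcal/mol, is small: what counts on a next step of this class computed alike is the allowance: the barrier at M06-2X/def2-TZVP with the median added came within 0.8 kcal/mol of the barrier at ωB97M-V/def2-TZVP in eight of ten or more of these steps.

This step's own sum, 23.3 kcal/mol, misses its barrier at ωB97M-V/def2-TZVP by 0.8 kcal/mol: within the allowance.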